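What happens to this nitrile oxide cycloaddition when the methoxymethyl group on the alkyne is replaced by a trifluoromethyl group?

Let us begin with the drawing, and take the methoxymethyl member as it stands: `N#Cc1cccc([C:2]#[N+:7][O-:3])c1.COC[C:4]#[CH:5]>>COC[c:4]1[c:2](-c2cccc(C#N)c2)[n:7][o:3][cH:5]1`. C2 is the carbon of the nitrile oxide, it is triple-bonded to N7, and N7 carries O3. C2 also carries the aryl ring with its cyano group. C4 and C5 are the alkyne carbons: C5 carries a hydrogen, and C4 carries the methoxymethyl group. The trifluoromethyl member uses the same nitrile oxide, `N#Cc1cccc([C:2]#[N+:7][O-:3])c1`, with the alkyne `[CH:5]#[C:4]C(F)(F)F`. Two bonds form, C2-C4 and O3-C5. The product has a new ring of five atoms, with the aryl ring on C2 and the group on C4 on neighbouring ring atoms. The one change is the group on C4, an atom that takes a new bond.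

From the structures, the forecaster reasoned that the methoxymethyl group would barely shift the alkyne orbitals. It argued that the trifluoromethyl group would pull electron density from the triple bond and make the alkyne a better acceptor. It mistakenly expected a mismatch on this path, with the larger acceptor coefficient on C5 (in fact a match, since C5 bonds to O3, the nucleophilic end of the nitrile oxide), but it judged that the activation would outweigh that supposed mismatch. The forecaster concluded that the trifluoromethyl member would have the lower barrier; it also guessed a size for the gap.

For the calculation's energies, the level is ωB97M-V/def2-TZVP//B3LYP-D3(BJ)/def2-SVP in the gas phase, the energies are given in electronic energy and a barrier is counted from the separated molecules, unless something else is named. As to the direction of the effect, the blind forecast that the trifluoromethyl member would have the lower barrier holds: the barrier in electronic energy above the separated molecules at ωB97M-V/def2-TZVP//B3LYP-D3(BJ)/def2-SVP in the gas phase for the trifluoromethyl member, 11.6 kcal/mol, is lower than that for the methoxymethyl member, 13.5 kcal/mol. The blind forecast of 2.0 kcal/mol for the gap by which the trifluoromethyl member would lie below the other, both barriers taken in electronic energy above the separated molecules at ωB97M-V/def2-TZVP//B3LYP-D3(BJ)/def2-SVP in the gas phase, came out 0.1 kcal/mol too large, which counts as a hit. Set side by side in the calculation, the barrier in electronic energy above the separated molecules at ωB97M-V/def2-TZVP//B3LYP-D3(BJ)/def2-SVP in the gas phase of the methoxymethyl member lies 1.9 kcal/mol above that of the trifluoromethyl member. At the geometry's own level, the barrier in electronic energy above the separated molecules at B3LYP-D3(BJ)/def2-SVP in the gas phase for the trifluoromethyl member, 7.1 kcal/mol, is lower than that for the methoxymethyl member, 9.1 kcal/mol.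

Now let us go to the two transition states. The charges are IAO charges and the bond orders are of Wiberg's kind, in the IAO basis, at B3LYP-D3(BJ)/def2-SVP. The group stands on C4. Start with the bond that C4 makes, where the optimised structures show that C2-C4 at the transition state of the methoxymethyl member, 2.26 Å, is shorter than that bond at the transition state of the trifluoromethyl member, 2.31 Å. Then take the bond at the terminal carbon: O3-C5 at the transition state of the trifluoromethyl member, 2.20 Å, is shorter than that bond at the transition state of the methoxymethyl member, 2.25 Å. How evenly do the two bonds change? At the transition state of the trifluoromethyl member, C2-C4 and O3-C5 are about equally far along, and at the transition state of the methoxymethyl member, C2-C4 and O3-C5 are about equally far along. As for the position on the path, the transition state is early in both members. Where the step ends is the next thing to read: the reaction energy in electronic energy between the separate, relaxed molecules of the two sides at ωB97M-V/def2-TZVP//B3LYP-D3(BJ)/def2-SVP in the gas phase for the methoxymethyl member, -86.9 kcal/mol, is higher than that for the trifluoromethyl member, -89.5 kcal/mol.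

Now look at the atoms. On the nitrile oxide side, the two members are about the same in the charge on C2 and the charge on O3, all at the transition state. Turning to the alkyne carbons, the charge on C4 at the transition state of the trifluoromethyl member, -0.15 e, is more negative than that at the transition state of the methoxymethyl member, -0.10 e. At the terminal carbon, the charge on C5 at the transition state of the trifluoromethyl member, -0.10 e, is more positive than that at the transition state of the methoxymethyl member, -0.17 e.

Does the charge on C5 at the transition state go along with the barrier here?

In this pair the lower barrier in electronic energy above the separated molecules at ωB97M-V/def2-TZVP//B3LYP-D3(BJ)/def2-SVP in the gas phase goes with the less negative charge on C5 at the transition state.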